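Which bonds have to be made and which broken in `CCC[Si-:6](CCC)[S@H+:2]CC>>CCC[SiH:6](CCC)[S:2]CC`? As drawn, from left to right, this step is a shift of a hydrogen from sulfur to silicon in the Lewis adduct of a silylene with a single thiol molecule, the second half of the insertion into the S-H bond, computed in the gas phase. You have to make Si6-H2 and you have to break S2-H2, one bond of each kind, and H2 is the one atom that changes its partner.

Start with the left side. What is bonded to Si6 there? Two propyl chains, each joined through its end carbon, and S2: that makes three neighbours, and the silicon carries a formal negative charge. And S2? It carries Si6, an ethyl group and H2, again three neighbours, with a formal positive charge. The two charges cancel, and the molecule is neutral overall. The drawing also marks a defined configuration at S2.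

Now the right side, `CCC[SiH:6](CCC)[S:2]CC`. Each side of the step is a single molecule, and here no atom carries a formal charge. How many neighbours does Si6 have now? Four: the two propyl chains, S2 and H2. S2 has two, Si6 and the ethyl group, and the drawing puts no configuration mark on it.

The two levels differ in how the energy is computed, not in the structures: the geometries are those of B3LYP-D3(BJ)/def2-SVP; each reaction energy is taken between the reactant and the product, each at its lowest located minimum; electronic energies in the gas phase are used throughout. From B3LYP-D3(BJ)/def2-SVP to ωB97M-V/def2-TZVP this step's reaction energy goes from -53.1 kcal/mol to -55.2 kcal/mol: the reaction energy shifts by -2.1 kcal/mol. In this class, with 141 steps counted, the median shift is -1.7 kcal/mol, with eight of ten between -2.5 kcal/mol and -0.9 kcal/mol; among those counted, this step lies inside that span. Given a further step of the class, the estimate of the reaction energy at ωB97M-V/def2-TZVP is the value at B3LYP-D3(BJ)/def2-SVP less 1.7 kcal/mol, with a margin of 0.8 kcal/mol, as far as that span reaches from the median; it is the shift's spread that the margin measures: how near either level comes to the true value is another matter. Worked on this step, -53.1 kcal/mol less 1.7 kcal/mol makes -54.8 kcal/mol, against -55.2 kcal/mol at ωB97M-V/def2-TZVP, 0.4 kcal/mol away, inside the margin; taken over unchanged, the value at B3LYP-D3(BJ)/def2-SVP would lie 2.1 kcal/mol from the one at ωB97M-V/def2-TZVP.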